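The question is how high the barrier of this step stands and what its transition state looks like: `Fc1c(F)c(F)c([C:4]#[N+:6][S-:1])c(F)c1F.CO[C:7]#[C:9]C>>CO[c:7]1[c:4](-c2c(F)c(F)c(F)c(F)c2F)[n:6][s:1][c:9]1C`. The forecaster could see the structures, the bonds that change and what was asked. It could see no computed number.

The step drawn here, read from left to right, is a 1,3-dipolar cycloaddition of a nitrile sulfide to an alkyne. Partner A is `Fc1c(F)c(F)c([C:4]#[N+:6][S-:1])c(F)c1F`, which bears S1, C4 and N6, and partner B is `C[C:9]#[C:7]OC`, which bears C7 and C9. In partner A, N6 stands between C4 and S1. N6 carries a formal positive charge and S1 a formal negative one. C4 carries the pentafluorophenyl ring. In partner B, C7 and C9 are joined by a triple bond. C7 carries the methoxy group and C9 the methyl group. Two bonds form, C4-C7 and S1-C9. The product is a five-membered ring that holds one sulfur, one nitrogen and three carbons.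

The forecaster reasoned that the pentafluorophenyl group would make C4 electrophilic and that the C4-C7 bond would draw the most from that activation. It pictured sulfur as the soft end of the dipole. The forecaster reasoned that the methoxy group would push density toward C9 and would leave C7 as the polarized end. It reasoned that a sulfur-carbon bond would be longer and softer by nature, and that it would take shape at larger separations. For the height of the barrier, the forecaster reasoned from the reactivity of the dipole. It expected the entropic cost of fixing the two pieces in one geometry to come on top of that intrinsic barrier. The forecaster expected a strongly exergonic step since an aromatic ring would arise from two pi bonds. From that it concluded that the transition state would stand early, with both new bonds still long.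

Now to the calculation, and to the geometry of the saddle point. It has a single imaginary frequency of 382i cm-1, and along the path the bonds change in one stage. For the carbon-carbon bond the optimised structures have a C4-C7 distance of 1.44 Å at the product end of the path and a C4-C7 distance of 2.26 Å at the transition state. The forecast of 2.20 Å for C4-C7 is 0.06 Å shorter than the calculated value and counts as a hit. The sulfur-carbon bond comes next, with an S1-C9 distance of 1.73 Å at the product end of the path and an S1-C9 distance of 2.85 Å at the transition state. The forecast of 2.60 Å for S1-C9 is 0.25 Å shorter than the calculated value. Next comes the motion over the saddle point. C4-C7 makes up 82% of the stretching of the two forming bonds in the imaginary mode, and S1-C9 makes up 18% of the stretching of the two forming bonds in the imaginary mode.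

How far have the bonds come at this point? By bond order is meant the Wiberg bond order in the IAO basis, by charge the IAO charge, at B3LYP-D3(BJ)/def2-SVP. The two new bonds show a bond order of 0.23 for C4-C7 at the transition state and a bond order of 0.20 for S1-C9. The two bonds of the old multiple links show a bond order of 2.15 for C4-N6 and a bond order of 2.45 for C7-C9. C4-C7 has made 19% of its change in bond order, and S1-C9 has made 17% of its change in bond order. On average the two forming bonds stand at 18% of their change in bond order. The blind forecast that the transition state would be early holds: the saddle point is early.

That leaves the energies. Unless something else is named, an energy here is a free energy (low modes after Grimme, 1 atm) at ωB97M-V/def2-TZVP on geometries from B3LYP-D3(BJ)/def2-SVP in the gas phase, and a barrier is counted from the complex of the two partners. On the electronic side, the electronic distortion energy of partner B at B3LYP-D3(BJ)/def2-SVP in the gas phase, 10.6 kcal/mol, is smaller than that of partner A, 13.7 kcal/mol. The 13.7 kcal/mol of electronic energy to distort partner A, the 10.6 kcal/mol of electronic energy to distort partner B and the electronic interaction energy of -16.8 kcal/mol between them add up to the barrier of 7.5 kcal/mol in electronic energy above the separated molecules at B3LYP-D3(BJ)/def2-SVP in the gas phase. Across the whole step the calculation finds a reaction energy of -80.5 kcal/mol in free energy (low modes after Grimme, 1 atm) between the minima at the two ends of the path at ωB97M-V/def2-TZVP//B3LYP-D3(BJ)/def2-SVP in the gas phase. For the climb itself it has a barrier in free energy (low modes after Grimme, 1 atm) above the complex of the two partners at ωB97M-V/def2-TZVP//B3LYP-D3(BJ)/def2-SVP in the gas phase that comes to 20.0 kcal/mol. The blind forecast of 20.0 kcal/mol for the barrier in free energy (low modes after Grimme, 1 atm) above the complex of the two partners at ωB97M-V/def2-TZVP//B3LYP-D3(BJ)/def2-SVP in the gas phase is exactly the calculated value and counts as a hit.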